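The hydroxymethyl member as drawn: `OC[C:1]([CH2:7][O:2][CH:9]=[CH2:8])=[CH2:4]>>OC[C:1](=[CH2:7])[CH2:4][CH2:8][CH:9]=[O:2]`. The trimethoxysilyl member as drawn: `CO[Si](OC)(OC)[C:1]([CH2:7][O:2][CH:9]=[CH2:8])=[CH2:4]>>CO[Si](OC)(OC)[C:1](=[CH2:7])[CH2:4][CH2:8][CH:9]=[O:2]`. The two reactions shown share their class: either one, taken from left to right as drawn, is a Claisen-type [3,3]-sigmatropic rearrangement of an allyl vinyl or allyl aryl ether, sulfide or amine.

The single change between the two structures is the group on C1: a hydroxymethyl group in the hydroxymethyl member, bonded through its carbon, and a trimethoxysilyl group in the trimethoxysilyl member, bonded through silicon. The rest of the drawing is the same for both members. Left-hand side: an allyl vinyl ether in which O2 links C9 to C7. C9 is double-bonded to the methylene end C8, and C7 is bonded to C1, which is double-bonded to the methylene end C4. Right-hand side: an open-chain aldehyde, with C9 as the carbonyl carbon and O2 as its oxygen, and a chain of C9, C8, C4 and C1, where C1 carries the methylene end C7. C8-C4 is the new bond on the right-hand side. O2-C7 is lost. C9-O2 rises to a double bond, C7-C1 rises to a double bond, C8-C9 drops to a single bond and C1-C4 drops to a single bond. The varied group sits on C1 on each side, and C1 is an atom whose bonds change.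

The same structures, those optimised at B3LYP-D3(BJ)/def2-SVP, are used at both levels; reaction energies are ranked with their signs, the more negative being the lower, and not ranked at 1.0 kcal/mol or less apart; only the level changes; the reaction energies stay electronic and in the gas phase; for both members the reaction energy is taken between the reactant and the product, each at its lowest located minimum, right-hand side less left-hand side. At B3LYP/def2-SVP the reaction energy of the hydroxymethyl member is -18.5 kcal/mol and that of the trimethoxysilyl member -15.9 kcal/mol: the hydroxymethyl member is lower in reaction energy by 2.6 kcal/mol. At B3LYP-D3(BJ)/def2-SVP the hydroxymethyl member shows a reaction energy of -20.1 kcal/mol, the trimethoxysilyl member one of -18.0 kcal/mol; the two differ by 2.1 kcal/mol, with the hydroxymethyl member the lower. On paper, the trimethoxysilyl member's reaction forwards and the hydroxymethyl member's backwards add up to an exchange, whose energy is the trimethoxysilyl member's reaction energy less the hydroxymethyl member's. As the level changes, the hydroxymethyl member's reaction energy shifts by -1.6 kcal/mol, the trimethoxysilyl member's by -2.1 kcal/mol; the difference reads +2.6 kcal/mol at B3LYP/def2-SVP and +2.1 kcal/mol at B3LYP-D3(BJ)/def2-SVP and so changes by 0.5 kcal/mol. In this class, where 1,479 pairs of 1,517 reactions are counted, by size, reaction energies shift by 1.5 kcal/mol in the median and differences change by 0.7 kcal/mol; eight in ten differences change by no more than 1.5 kcal/mol; a lower member is named at B3LYP/def2-SVP in 1,088 pairs; at B3LYP-D3(BJ)/def2-SVP that member stays lower in 931, gives way in 5, and the call is too close in 152; this pair is part of that count. Given a further pair from this class, take the difference at B3LYP-D3(BJ)/def2-SVP to be its value at B3LYP/def2-SVP: within 1.5 kcal/mol of that value eight times out of ten; the ranking is kept in 931 of 1,088 ranked pairs; for a single reaction energy the median shift is 1.5 kcal/mol, two times the difference's 0.7 kcal/mol or more; what is measured is the change of level, not the error of either level. The rule, applied to this pair, misses by 0.5 kcal/mol, within the 1.5 kcal/mol allowed; the ranking is the same both times: the hydroxymethyl member lies lower at B3LYP/def2-SVP and at B3LYP-D3(BJ)/def2-SVP.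

How often such an estimate holds was counted on some computed cases of the class; for further cases it may hold less often.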